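Start with the groups in `C[c:3]1[n:11][n:6][cH:8][n:5][n:2]1.CO/[CH:4]=[CH:1]/[N+](=O)[O-]>>CO[C@@H:4]1[C@:3]2(C)[N:11]=[N:6][C@@H:8]([N:5]=[N:2]2)[C@H:1]1[N+](=O)[O-]`: C3 carries a methyl group and stands between N2 and N11, C8 carries a hydrogen and stands between N5 and N6, and on the alkene C4 bears a methoxy group and C1 a nitro group. Two bonds form, C3-C4 and C8-C1. C4-C1 drops to a single bond. N2-N5 rises to a double bond, and so does N11-N6.

The step drawn here, read from left to right, is a Diels-Alder reaction of an azine with an alkene.

The forecaster reasoned that the electronic match of the two molecules should control the barrier. It thought the ring had a very low-lying empty orbital, and that the methoxy group on C4 raised the filled orbital of the alkene. The forecaster argued that the nitro group on C1 would push the barrier up by withdrawing electron density from the carbon that must attack. On the energy of reaction the forecaster reasoned that trading two pi bonds for two sigma bonds should release energy. It expected the lost stabilization of the ring and the cost of the bicyclic core to offset part of this.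

Here the level is ωB97M-V/def2-TZVP//B3LYP-D3(BJ)/def2-SVP in the gas phase, energies are told in electronic energy and a barrier is measured from the separated molecules, save where something else is named. In the calculation, the saddle point comes with a 21.5 kcal/mol barrier at ωB97M-V/def2-TZVP//B3LYP-D3(BJ)/def2-SVP in the gas phase, in electronic energy, above the separated molecules. On the height of that climb, the blind forecast of 15.0 kcal/mol for the barrier in electronic energy above the separated molecules at ωB97M-V/def2-TZVP//B3LYP-D3(BJ)/def2-SVP in the gas phase lies 6.5 kcal/mol under the calculated value.

Now the kinds of energy, one at a time. Zero-point energy is the vibrational energy that a molecule keeps even in its lowest vibrational state. With that term, the saddle point carries a 22.9 kcal/mol barrier at ωB97M-V/def2-TZVP//B3LYP-D3(BJ)/def2-SVP in the gas phase, in electronic energy with zero-point energy, above the separated molecules. At B3LYP-D3(BJ)/def2-SVP in the gas phase, electronic energy with zero-point energy in place of electronic energy raises the barrier, counted from the separated molecules, by 1.4 kcal/mol. Enthalpy gives a 22.1 kcal/mol barrier at ωB97M-V/def2-TZVP//B3LYP-D3(BJ)/def2-SVP in the gas phase, in enthalpy, above the separated molecules. At B3LYP-D3(BJ)/def2-SVP in the gas phase, enthalpy in place of electronic energy moves the barrier, counted from the separated molecules, by 0.6 kcal/mol: the two values count as about the same. Free energy comes in next, with a 37.3 kcal/mol barrier at ωB97M-V/def2-TZVP//B3LYP-D3(BJ)/def2-SVP in the gas phase, in free energy (harmonic, 1 atm), above the separated molecules. At B3LYP-D3(BJ)/def2-SVP in the gas phase, free energy (harmonic, 1 atm) in place of electronic energy raises the barrier, counted from the separated molecules, by 15.8 kcal/mol. The treatment of the low modes yields a 37.4 kcal/mol barrier at ωB97M-V/def2-TZVP//B3LYP-D3(BJ)/def2-SVP in the gas phase, in free energy (low modes after Grimme, 1 atm), above the separated molecules. A change of standard state brings a 35.4 kcal/mol barrier at ωB97M-V/def2-TZVP//B3LYP-D3(BJ)/def2-SVP in the gas phase, in free energy (harmonic, 1 M), above the separated molecules. Both changes at once leave a 35.5 kcal/mol barrier at ωB97M-V/def2-TZVP//B3LYP-D3(BJ)/def2-SVP in the gas phase, in free energy (low modes after Grimme, 1 M), above the separated molecules. At B3LYP-D3(BJ)/def2-SVP in the gas phase, free energy (low modes after Grimme, 1 M) in place of electronic energy raises the barrier, counted from the separated molecules, by 14.0 kcal/mol.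

Next, keep the structures and swap the method. One set of structures, the saddle point and the minima on both sides as optimised at B3LYP-D3(BJ)/def2-SVP, gives a barrier in electronic energy above the separated molecules in the gas phase of 15.8 kcal/mol at B3LYP-D3(BJ)/def2-SVP, 26.7 kcal/mol at B3LYP/6-31G(d), 18.2 kcal/mol at M06-2X/6-311+G(d,p), 21.6 kcal/mol at M06-2X/def2-TZVP and 21.5 kcal/mol at ωB97M-V/def2-TZVP. Taking the shifts in turn, with B3LYP-D3(BJ)/def2-SVP as the reference, B3LYP/6-31G(d)//B3LYP-D3(BJ)/def2-SVP gives a barrier, counted from the separated molecules, that is 10.9 kcal/mol higher, in electronic energy in the gas phase. Next, with B3LYP-D3(BJ)/def2-SVP as the reference, M06-2X/6-311+G(d,p)//B3LYP-D3(BJ)/def2-SVP gives a barrier, counted from the separated molecules, that is 2.4 kcal/mol higher, in electronic energy in the gas phase. Finally, with B3LYP-D3(BJ)/def2-SVP as the reference, M06-2X/def2-TZVP//B3LYP-D3(BJ)/def2-SVP gives a barrier, counted from the separated molecules, that is 5.8 kcal/mol higher, in electronic energy in the gas phase.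

The path ends at `CO[C@H]1[C@H]([N+](=O)[O-])[C@H]2N=N[C@]1(C)N=N2`. The step has a reaction energy of -8.2 kcal/mol at ωB97M-V/def2-TZVP//B3LYP-D3(BJ)/def2-SVP in the gas phase, in electronic energy, between the minima at the two ends of the path. It also has a reaction energy of -1.4 kcal/mol at B3LYP-D3(BJ)/def2-SVP in the gas phase, in electronic energy, between the minima at the two ends of the path. It shows a reaction energy of -16.3 kcal/mol at ωB97M-V/def2-TZVP//B3LYP-D3(BJ)/def2-SVP in the gas phase, in electronic energy, between the separate, relaxed molecules of the two sides. The blind forecast of -14.0 kcal/mol for the reaction energy in electronic energy between the separate, relaxed molecules of the two sides at ωB97M-V/def2-TZVP//B3LYP-D3(BJ)/def2-SVP in the gas phase lies 2.3 kcal/mol over the calculated value.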